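What can be read off the drawing before any energy is known? In `CC[N+:2](=[CH2:4])[O-:6]` the nitrogen N2 carries an ethyl group, a methylene end C4 and the oxygen O6 with its formal negative charge. In `O=C1OC[CH:7]=[CH:1]1` the ring double bond runs from C7 to C1. C1 sits next to the lactone carbonyl, and C7 sits next to the ring methylene group that leads on to the ring oxygen. Two bonds form: C4-C7 closes on one side and O6-C1 closes on the other. The product `CC[N:2]1[CH2:4][C@H:7]2COC(=O)[C@H:1]2[O:6]1` therefore holds a new five-membered ring joined to the lactone along C7 and C1. The saddle point is the exo one, with the reacting atoms in a ring of five.

How high should the climb be? The forecaster reasoned that the conjugated lactone would react more readily than a plain alkene. It thought that the two substituted ring carbons would work against this, and it expected the exo approach to lie at the low edge of the range usual for additions of this kind. For the reaction energy, the forecaster argued that two pi bonds would be traded for two sigma bonds with much energy released, and it expected the lost conjugation of the lactone and the fused rings to take some of that back.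

Which barrier is meant has to be fixed before any value is quoted: unless something else is named, an energy here is an electronic energy at ωB97M-V/def2-TZVP on geometries from B3LYP-D3(BJ)/def2-SVP in the gas phase, and a barrier is counted from the separated molecules. The calculation finds a barrier of 13.7 kcal/mol in electronic energy above the separated molecules at ωB97M-V/def2-TZVP//B3LYP-D3(BJ)/def2-SVP in the gas phase. On the height of the saddle point, the blind forecast of 14.0 kcal/mol for the barrier in electronic energy above the separated molecules at ωB97M-V/def2-TZVP//B3LYP-D3(BJ)/def2-SVP in the gas phase was 0.3 kcal/mol too high, which counts as a hit. The blind forecast of -27.0 kcal/mol for the reaction energy in electronic energy between the separate, relaxed molecules of the two sides at ωB97M-V/def2-TZVP//B3LYP-D3(BJ)/def2-SVP in the gas phase was 3.1 kcal/mol too high.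

What comes on top of the bare electronic energy? Zero-point energy is the vibrational energy that a molecule keeps even in its lowest state. With it included, the same saddle point has a barrier of 15.2 kcal/mol in electronic energy with zero-point energy above the separated molecules at ωB97M-V/def2-TZVP//B3LYP-D3(BJ)/def2-SVP in the gas phase. What does the enthalpy do? Here going from electronic energy to enthalpy at B3LYP-D3(BJ)/def2-SVP in the gas phase moves the barrier, counted from the separated molecules, by 0.9 kcal/mol, which counts as about the same. The next kind to ask about is free energy, where going from electronic energy to free energy (harmonic, 1 atm) at B3LYP-D3(BJ)/def2-SVP in the gas phase raises the barrier, counted from the separated molecules, by 14.1 kcal/mol. With the low modes handled after Grimme, the result is a barrier of 28.4 kcal/mol in free energy (low modes after Grimme, 1 atm) above the separated molecules at ωB97M-V/def2-TZVP//B3LYP-D3(BJ)/def2-SVP in the gas phase. The remaining question is the standard state, and the harmonic treatment then yields a barrier of 26.0 kcal/mol in free energy (harmonic, 1 M) above the separated molecules at ωB97M-V/def2-TZVP//B3LYP-D3(BJ)/def2-SVP in the gas phase.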